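Start with the groups on the reacting atoms, and read them off this drawing: `COC(=O)C[C:9]#[N+:7][N-:5]/[C:8](OC)=[N:2]/C>>COC(=O)C[c:9]1[n:2](C)[c:8](OC)[n:5][n:7]1`. As drawn, from left to right, this step is a ring closure of an N-imidoyl nitrile imine to a 4H-1,2,4-triazole. What do you find at C9? It is the carbon end of the nitrile imine, and it carries a methylene group, which in turn holds the ester group. C9 is triple-bonded to N7, and N7 bears the formal plus charge. N7 is joined to N5, which bears the formal minus charge. Where does the chain lead from there? N5 is singly bonded to C8, and C8 carries a methoxy group and a double bond to N2. N2 holds a methyl group. Which bond forms, then? You join the two ends of the chain: C9-N2 forms, and that closes a five-membered ring. What becomes of the bonds next to it? C8-N2 drops to a single bond, N5-C8 rises to a double bond, and C9-N7 drops to a double bond. The product is neutral, with both formal charges gone, and N2 now bears three single bonds, to C9, to C8 and to its methyl group. The two barriers told here count from the reactant at its lowest located minimum; in this class one molecule passes through the saddle point; all at B3LYP-D3(BJ)/def2-SVP, geometries and harmonic frequencies too, as an ideal gas at 298.15 K and 1 atm. Zero-point energy, thermal enthalpy and entropy all change on the way up; the first two changes, and minus the temperature times the third, make the electronic barrier a free energy of activation. A correction of +1.3 kcal/mol leads from this step's barrier of 4.5 kcal/mol in electronic energy to 5.8 kcal/mol in free energy. In the 65 steps counted for this class the median correction is +0.6 kcal/mol, four in five from 0.0 kcal/mol to +1.2 kcal/mol; this step's correction lies over that range. On a further step of the class add 0.6 kcal/mol to the electronic barrier and keep a margin of 0.6 kcal/mol: that held in at least four of five counted steps. Applied here the rule yields 5.1 kcal/mol, the calculation 5.8 kcal/mol; that leaves 0.7 kcal/mol, which is outside the margin.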